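How far have the two moving hydrogens travelled at the saddle point, and do they travel as a pair? The step as drawn: `C[C:12]1=[CH:13][CH:4]=[C:6](c2ccccn2)[CH2:7][CH2:5]1.[CH:8]#[CH:3]>>C[c:12]1[cH:13][cH:4][c:6](-c2ccccn2)[cH:7][cH:5]1.[CH2:8]=[CH2:3]`. The step drawn here, read from left to right, is a transfer of two hydrogens from a cyclohexadiene to an alkyne, drawn as one step. Partner A is `C[C:12]1=[CH:13][CH:4]=[C:6](c2ccccn2)[CH2:7][CH2:5]1`, which bears H7, C4, C5, C6, C7, H5, C12 and C13, and partner B is `[CH:8]#[CH:3]`, which bears C3 and C8.

Start with the drawing. Partner A is a six-membered carbon ring with two adjacent saturated carbons, C7 and C5. H7 sits on C7 and H5 sits on C5. The pyridine ring stands on C6, next to C7, and the methyl group stands on C12, next to C5. Partner B is just the triple bond between C8 and C3, with one hydrogen on each carbon. Two bonds form, H7-C8 and H5-C3. Two bonds break, H7-C7 and C5-H5. The ring ends as a benzene ring, and C8-C3 ends as a double bond.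

So, at the saddle point, how stretched are the old bonds and how short are the new ones? The optimised structure has H7-C8 at 1.49 Å and H5-C3 at 1.52 Å and H7-C7 at 1.25 Å and C5-H5 at 1.26 Å at the transition state. The two breaking bonds start from an H7-C7 distance of 1.10 Å at the reactant end of the path and a C5-H5 distance of 1.11 Å. The two forming bonds finish with an H7-C8 distance of 1.09 Å at the product end of the path and an H5-C3 distance of 1.09 Å.

How far has each bond come? For counting this, note that bond orders are Wiberg bond orders in the IAO basis and charges are IAO charges, at B3LYP-D3(BJ)/def2-SVP. On average the four forming and breaking bonds stand at 35% of their change in bond order at the transition state, and this is an early transition state. Do the hydrogens cross one at a time? Along the path the bonds change in one stage. Along the path H7-C8 and H5-C3 change together, and along the path H7-C7 and C5-H5 change together.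

Which partner gives electrons? Partner A has given up 0.11 e of charge at the transition state, and partner B has taken up 0.11 e of charge at the transition state.

Now the height of the climb. The level is B3LYP-D3(BJ)/def2-TZVP//B3LYP-D3(BJ)/def2-SVP in the gas phase, the energies are given in electronic energy and a barrier is counted from the complex of the two partners, unless something else is named. The calculation gives a 30.7 kcal/mol barrier at B3LYP-D3(BJ)/def2-TZVP//B3LYP-D3(BJ)/def2-SVP in the gas phase, in electronic energy, above the complex of the two partners. What does it cost to bend each partner into shape? The electronic distortion energy of partner A at B3LYP-D3(BJ)/def2-SVP in the gas phase, 24.1 kcal/mol, is larger than that of partner B, 13.6 kcal/mol. And where does the step end? The path arrives at a -49.8 kcal/mol reaction energy at B3LYP-D3(BJ)/def2-TZVP//B3LYP-D3(BJ)/def2-SVP in the gas phase, in electronic energy, between the minima at the two ends of the path.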